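The bonds to be made and broken are read from `c1ccc(-[c:5]2o[cH:4][cH:6][cH:1]2)cc1.N#C[C:9]#[C:7]C#N>>N#C[C:9]1=[C:7](C#N)[C@H:4]2O[C@:5]1(c1ccccc1)[CH:1]=[CH:6]2`: C5-C9 and C4-C7 form, and no bond breaks. The step drawn here, read from left to right, is a Diels-Alder reaction with an alkyne as the dienophile. The diene is `c1ccc(-[c:5]2[cH:1][cH:6][cH:4]o2)cc1`, a furan with a phenyl group on one of the two ring carbons attached to oxygen. Its five-membered ring holds one oxygen and four carbons, and the path around the ring from that oxygen runs through C5, C1, C6 and C4 back to the oxygen. C5 bears the phenyl group, while C4, C6 and C1 each bear one hydrogen. The dienophile is `N#C[C:9]#[C:7]C#N`, dicyanoacetylene, a chain of four carbons with a nitrogen at each end; C9 and C7 are the two carbons of its triple bond, and each of them bears one cyano group. The product is `N#C[C:7]1=[C:9](C#N)[C@@:5]2(c3ccccc3)[CH:1]=[CH:6][C@@H:4]1O2`, a bicycle. C5 is joined to C9 and C4 to C7, which closes a ring of six carbons: C5, C9, C7, C4, C6 and C1. The oxygen links C5 and C4 as a one-atom bridge across this ring. In the drawn diene, C5-C1 and C6-C4 are double bonds, and each drops to a single bond in the product. C1-C6, a single bond in the diene, rises to a double bond. The triple bond C9-C7 drops to a double bond. In the product, C5 carries oxygen, the phenyl group, C1 and C9, and C4 carries oxygen, hydrogen, C6 and C7; both are drawn as stereocentres. A reaction energy is the difference between the separate, relaxed molecules of the two sides; all energies are electronic energies in the gas phase; the geometries come from B3LYP-D3(BJ)/def2-SVP and stay the same at both levels. For this step the calculation gives a reaction energy of -13.4 kcal/mol at M06-2X/def2-TZVP and of -20.1 kcal/mol at ωB97M-V/def2-TZVP, a shift of -6.7 kcal/mol. In this class, with 121 steps counted, the shift has its median at -4.1 kcal/mol; -5.1 kcal/mol to -3.3 kcal/mol holds eight of ten; this step is among those counted and lies under that span. For a further step of this class, its reaction energy at M06-2X/def2-TZVP less 4.1 kcal/mol stands for the one at ωB97M-V/def2-TZVP, usually to within 1.0 kcal/mol, as far as that span reaches from the median; the margin tells how well the one level can stand in for the other in this class, not how accurate either is. Worked on this step, -13.4 kcal/mol less 4.1 kcal/mol makes -17.5 kcal/mol, against -20.1 kcal/mol at ωB97M-V/def2-TZVP; 2.6 kcal/mol apart, outside the margin.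

How often such an estimate holds was counted on some computed cases of the class; for further cases it may hold less often.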